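`O[CH2:5][CH3:3].CC=[C:1]=[NH:6]`

C1-H5, N6-H3, C5-H5 and C3-H3 are the bonds to be made and broken in `O[CH2:5][CH3:3].CC=[C:1]=[NH:6]>>O[CH:5]=[CH2:3].C/C=[CH:1]\[NH2:6]`. A carbon-hydrogen bond forms, a hydrogen-nitrogen bond forms, two carbon-hydrogen bonds break, a carbon-carbon single bond becomes a double bond and a carbon-nitrogen double bond becomes a single bond: this pattern the step shares with the other members of its class, steps that start from two molecules, all from a public data set, all recomputed alike. The sorting looks at the changing bonds and at which of them share an atom, at nothing beyond in the molecules; the members hold up to 9 non-hydrogen atoms. One molecule is ethanol, `[CH3:3][CH2:5]O`: C5 is its carbinol carbon, bearing the hydroxyl group, H5 and another hydrogen, and C3 is its methyl carbon, bearing H3 and two other hydrogens. The partner is a ketenimine, `CC=[C:1]=[NH:6]`: C1 carries no hydrogen and stands in two double bonds, one to N6 and one to a carbon that bears a methyl group and a hydrogen, while N6 bears one hydrogen. C5-H5 breaks and C1-H5 forms, which carries H5 from C5 to C1. C3-H3 breaks and N6-H3 forms, which carries H3 from C3 to N6. C5-C3 rises to a double bond and C1-N6 drops to a single bond. At the saddle point the reacting atoms form a ring of six atoms. The products are vinyl alcohol, `[CH2:3]=[CH:5]O`, in which C5 bears the hydroxyl group and one hydrogen and C3 is a methylene end, and the enamine `C/C=[CH:1]\[NH2:6]`, in which C1 now bears the former H5 and N6 is an amino nitrogen bearing the former H3 and its original hydrogen. Geometries from B3LYP-D3(BJ)/def2-SVP; on them electronic energies in the gas phase, barriers from the separated molecules. This step's barrier is 43.6 kcal/mol at B3LYP/def2-SVP and 38.8 kcal/mol at B3LYP-D3(BJ)/def2-SVP: it moves by -4.8 kcal/mol. The class's own record, 54 steps computed alike: a median move of -5.8 kcal/mol, eight of ten from -6.6 kcal/mol to -4.8 kcal/mol: this step lies at the upper edge of that span. Add the class's median to a barrier at B3LYP/def2-SVP: in eight of ten or more of these steps the sum lay within 1.0 kcal/mol of the barrier at B3LYP-D3(BJ)/def2-SVP; on a next step of the class allow for as much. If nothing is added, this step's barrier at B3LYP/def2-SVP is 4.8 kcal/mol off the one at B3LYP-D3(BJ)/def2-SVP; with the median added the sum reads 37.8 kcal/mol and misses by 1.0 kcal/mol: within the allowance. This step is one of the 54 steps counted.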